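How high is the barrier in this molecule? We put the drawing on the board. `O=C1[C@H]([CH2:7][CH:6]2[CH2:4][CH2:1][N:2]([CH2:8][CH2:3]2)[CH2:5]c2ccccc2)CCc2ccccc12` The ring we watch runs C3-C8-N2-C1-C4-C6, and a bond from C6 to C3 closes it. A benzyl group hangs from N2 through C5, and a chain leaves C6 through C7 to reach a bicyclic ketone whose carbonyl sits on a ring fused to benzene. What happens here is a piperidine ring leaving its chair. In the chair, C5 on N2 is axial and C7 on C6 is equatorial. The path starts from this chair, which need not be the lower one. From the chair the ring passes to a twist-boat. We now set a forecast beside the calculation. A neural network potential named OrbMol v2 supplied the structures and energies.

A forecaster looked at the drawing and started from the saturated carbon ring, which climbs to a half-chair-like top and settles in a twist-boat some way up. The forecaster then judged that this chair was not the best chair, because the benzyl C5 sat axial on N2 and met gauche contacts with the axial hydrogens on C3 and C4. The forecaster mistakenly took that penalty to be smaller than on carbon, given the short bonds at nitrogen and the missing hydrogen on N2 (the short bonds in fact make it larger), yet leaving the chair let C5 drift toward a pseudo-equatorial place, and this promised a lower barrier and a lower end. The pyramidal N2 also looked softer in its torsions, with fewer eclipsing contacts around its bonds, which took the barrier down a little further. C7 on C6 seemed to find an isoclinal or pseudo-equatorial site in the twist-boat at little cost, and the remote ketone stayed a spectator. Some lost dispersion contact between the benzyl ring and the ring hydrogens was thought to offset part of the gain. The forecaster therefore settled on a barrier under the carbon baseline and an end state below the carbon twist-boat.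

Now we turn to the numbers on the board. Barriers start from the first minimum, as gas-phase electronic energy, unless said otherwise. We read off a barrier of 11.6 kcal/mol in electronic energy. The path began from a single initial conformer. For the barrier in electronic energy the guess was 8.5 kcal/mol, 3.1 kcal/mol too low. Adding thermal terms, we arrive at 11.9 kcal/mol as the free energy of activation at 298 K (low modes treated after Grimme). The second minimum sits 5.0 kcal/mol above the first in electronic energy. On the end minus the start in electronic energy the forecaster named 3.5 kcal/mol, which is 1.5 kcal/mol too low. The free energy of the step at 298 K comes to 5.0 kcal/mol. The ring then faces a barrier of 6.6 kcal/mol in electronic energy for the way back. We set the geometry beside the energies and look at the ring itself. At the top the ring's puckering amplitude comes to 0.56 Å; it is 0.55 Å in the chair and 0.77 Å in the twist-boat. In the chair the angle sum at N2 is about 335°, at the top 338°, in the twist-boat about 335°. We also note where the path ends. The inverted chair lies beyond this step and was left out. We keep the origin of these energies in mind as we put the marker down. The potential was trained to match ωB97M-V/def2-TZVPD.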